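Read the step with me, starting from the groups on the reacting atoms: `C[C:2]([O:6][CH2:7][C:3](c1ccc([N+](=O)[O-])cc1)=[CH2:5])=[S:4]>>C[C:2](=[O:6])[S:4][CH2:5][C:3](c1ccc([N+](=O)[O-])cc1)=[CH2:7]`. What does C2 carry? It carries a methyl group, a double bond to the sulfur atom S4 and a single bond to the oxygen atom O6. O6 is bonded to the methylene carbon C7, and C7 is bonded to C3. And what sits on C3? It bears a phenyl ring with a nitro group in the para position, and it has a double bond to the terminal methylene carbon C5. You can see that C3 is the middle carbon of a three-carbon unit, with C7 on one side and C5 on the other. S4 and C5 stand at the two ends of a chain of six atoms. How many molecules take part? One: a single reactant gives a single product, and the two are isomers. The step drawn here, read from left to right, is a concerted [3,3] rearrangement of an O-allylic thiono compound to the S-allylic thiolo compound. Which bonds change? S4-C5 forms and O6-C7 breaks. Both double bonds change place as well: C2-O6 rises to a double bond and S4-C2 drops to a single bond, while C7-C3 rises to a double bond and C3-C5 drops to a single bond. What is new in the product? Sulfur now bridges C2 and C5, oxygen is a terminal atom double-bonded to C2, and C7 is now the terminal methylene carbon. At the saddle point the six reacting atoms form a ring, and its shape is a chair. On geometries from B3LYP-D3(BJ)/def2-SVP throughout: electronic energies in the gas phase, with barriers from the reactant at its lowest located minimum. The barrier of this step: 28.9 kcal/mol at B3LYP-D3(BJ)/def2-SVP; 26.8 kcal/mol at B3LYP-D3(BJ)/def2-TZVP; the move, -2.1 kcal/mol. Of its class 201 steps are computed alike: for them that move has a median of -1.4 kcal/mol, and eight of ten lie between -2.1 kcal/mol and -0.8 kcal/mol: this step lies at the lower edge of that span. For a next step of this class computed alike, add the class's median to its barrier at B3LYP-D3(BJ)/def2-SVP and allow 0.7 kcal/mol either way for the barrier at B3LYP-D3(BJ)/def2-TZVP: eight of ten or more of the counted steps lay inside. This step's own barriers, 28.9 kcal/mol at B3LYP-D3(BJ)/def2-SVP and 26.8 kcal/mol at B3LYP-D3(BJ)/def2-TZVP, differ by 2.1 kcal/mol; the sum with the median, 27.5 kcal/mol, is 0.7 kcal/mol off, within the allowance. This step is itself among the 201 steps counted.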